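`[CH:2]#[N+:7][CH2-:3].N#CC[CH:4]=[CH2:5]>>N#CC[C@@H:4]1[CH2:3][N:7]=[CH:2][CH2:5]1`

`[CH:2]#[N+:7][CH2-:3].FC(F)(F)C(F)(F)[CH:4]=[CH2:5]>>FC(F)(F)C(F)(F)[C@H:4]1[CH2:3][N:7]=[CH:2][CH2:5]1`

One class holds both reactions shown: taken from left to right as drawn, either one is a 1,3-dipolar cycloaddition of a nitrile ylide to an alkene.

The cyanomethyl member has a cyanomethyl group on C4 where the pentafluoroethyl member has a pentafluoroethyl group, and that swap is the one change between the two. On the left-hand side of each reaction stand two separate molecules. One is the nitrile ylide, a chain of three atoms: C2, which is terminal and triple-bonded to N7, then N7, then the methylene end C3. N7 carries a positive formal charge and C3 a negative one. The other is the alkene, with its double bond between C4 and C5; C5 is the terminal methylene carbon. On the right-hand side stands one molecule, with a five-membered ring made of C2, N7, C3, C4 and C5. For both members, two bonds form: C2-C5 and C3-C4. C5-C4 drops to a single bond. The triple bond of the ylide is a double bond in the ring, and both formal charges are gone. The changed group stands on C4 on both sides of each reaction, directly on an atom whose bonds change.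

The structures of reactants and products were optimised once, at B3LYP-D3(BJ)/def2-SVP, and both levels use them; only the level changes; the reaction energies stay electronic and in the gas phase; a reaction energy is, for both members, the difference between the separate, relaxed molecules of the two sides, left-hand side subtracted from right-hand side; a difference of 1.0 kcal/mol or less is too close to call; above that, the lower reaction energy is the more negative or less positive one.

The cyanomethyl member has a reaction energy of -73.7 kcal/mol at M06-2X/def2-TZVP, the pentafluoroethyl member one of -76.2 kcal/mol; the two differ by 2.5 kcal/mol, with the pentafluoroethyl member the lower.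

At ωB97M-V/def2-TZVP the cyanomethyl member shows a reaction energy of -76.9 kcal/mol, the pentafluoroethyl member one of -79.4 kcal/mol: the pentafluoroethyl member is lower in reaction energy by 2.5 kcal/mol.

On paper, the pentafluoroethyl member's reaction forwards and the cyanomethyl member's backwards add up to an exchange, whose energy is the pentafluoroethyl member's reaction energy less the cyanomethyl member's.

The shifts from M06-2X/def2-TZVP to ωB97M-V/def2-TZVP are -3.2 kcal/mol (the cyanomethyl member) and -3.2 kcal/mol (the pentafluoroethyl member): the difference stays at -2.5 kcal/mol, the same to the tenth.

For 328 counted pairs from 315 reactions of the class, one reaction energy shifts by 3.7 kcal/mol and a pair's difference by 0.2 kcal/mol (median sizes); in eight pairs out of ten the difference changes by 0.4 kcal/mol at most; a lower member can be named at M06-2X/def2-TZVP in 211 pairs: at ωB97M-V/def2-TZVP the same member is lower in 201, the other in none, and the call is too close in 10; this pair was itself counted for the class.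

For one more pair from the class, estimate the difference at ωB97M-V/def2-TZVP by the one at M06-2X/def2-TZVP; eight times out of ten the two lie within 0.4 kcal/mol; the ranking is kept in 201 of 211 ranked pairs; a difference changes by 0.2 kcal/mol in the median, a reaction energy on its own shifts by 3.7 kcal/mol: at least twice as much; agreement between the two settings is counted; the accuracy of either level is a separate matter.

In this pair the difference is the same to the tenth at both settings, within the rule's 0.4 kcal/mol; the pentafluoroethyl member stays the lower member, at M06-2X/def2-TZVP and at ωB97M-V/def2-TZVP.

How often such an estimate holds was counted on some computed cases of the class; for further cases it may hold less often.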